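Here is the step on the board: `N#CC[N:1]=[N+:2]=[N-:7].C[C:9](C)=[CH:4]C1CC1>>C[C:9]1(C)[N:1](CC#N)[N:2]=[N:7][C@@H:4]1C1CC1`. Which bonds have to be made? Two bonds form, N1-C9 and N7-C4, each joining an end of the azide to a carbon of the alkene. And which have to be broken? None outright: every pair of atoms bonded on the left is still bonded on the right. C9-C4 drops to a single bond, and N1-N2 drops to a single bond. Now look at the groups. N1 carries the methylene with the cyano group, C9 carries two methyl groups, and C4 carries a hydrogen and the cyclopropyl ring. Count round the product and you find a new ring of five atoms: N1, N2, N7, C4 and C9.

As drawn, from left to right, this step is a 1,3-dipolar cycloaddition of an azide to an alkene.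

Where do the geometries come from? The saddle point and the minima on both sides were optimised at B3LYP-D3(BJ)/def2-SVP in the gas phase, and at that saddle point the reacting atoms form a ring of five atoms. Every other level you meet today is a single point on those geometries. Two questions are open. How high is the barrier at each level? And how far apart do the levels lie for this one saddle point?

Energies are given in electronic energy at B3LYP-D3(BJ)/def2-SVP in the gas phase and a barrier is counted from the separated molecules, unless something else is named.

Start with the level of the geometry itself. The calculation gives a barrier of 12.8 kcal/mol in electronic energy above the separated molecules at B3LYP-D3(BJ)/def2-SVP in the gas phase. For the step as a whole you have a -30.4 kcal/mol reaction energy in electronic energy between the separate, relaxed molecules of the two sides at B3LYP-D3(BJ)/def2-SVP in the gas phase.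

What do you get if you keep this functional and change only the basis set? On those same geometries you find a barrier of 11.8 kcal/mol in electronic energy above the separated molecules at B3LYP-D3(BJ)/6-31G(d)//B3LYP-D3(BJ)/def2-SVP in the gas phase. Next comes a -31.4 kcal/mol reaction energy in electronic energy between the separate, relaxed molecules of the two sides at B3LYP-D3(BJ)/6-31G(d)//B3LYP-D3(BJ)/def2-SVP in the gas phase.

Now go back to the original basis set and take another functional. Here you read a barrier of 13.4 kcal/mol in electronic energy above the separated molecules at PBE0-D3(BJ)/def2-SVP//B3LYP-D3(BJ)/def2-SVP in the gas phase. Beside it stands a -37.6 kcal/mol reaction energy in electronic energy between the separate, relaxed molecules of the two sides at PBE0-D3(BJ)/def2-SVP//B3LYP-D3(BJ)/def2-SVP in the gas phase. How does that compare with the starting level? Set against B3LYP-D3(BJ)/def2-SVP, PBE0-D3(BJ)/def2-SVP//B3LYP-D3(BJ)/def2-SVP moves the barrier, counted from the separated molecules, by 0.6 kcal/mol: the two values count as about the same; both barriers are in electronic energy in the gas phase.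

Next functional, on the basis set you met a moment ago. On the same geometries you get a barrier of 17.2 kcal/mol in electronic energy above the separated molecules at M06-2X/6-31G(d)//B3LYP-D3(BJ)/def2-SVP in the gas phase, and you write next to it a -38.3 kcal/mol reaction energy in electronic energy between the separate, relaxed molecules of the two sides at M06-2X/6-31G(d)//B3LYP-D3(BJ)/def2-SVP in the gas phase. And the shift? Set against B3LYP-D3(BJ)/def2-SVP, M06-2X/6-31G(d)//B3LYP-D3(BJ)/def2-SVP raises the barrier, counted from the separated molecules, by 4.4 kcal/mol; both barriers are in electronic energy in the gas phase.

What about this functional on the last basis set of the series? You now find a barrier of 22.4 kcal/mol in electronic energy above the separated molecules at M06-2X/def2-TZVP//B3LYP-D3(BJ)/def2-SVP in the gas phase. The step itself stands at a -30.6 kcal/mol reaction energy in electronic energy between the separate, relaxed molecules of the two sides at M06-2X/def2-TZVP//B3LYP-D3(BJ)/def2-SVP in the gas phase. Set against B3LYP-D3(BJ)/def2-SVP, M06-2X/def2-TZVP//B3LYP-D3(BJ)/def2-SVP raises the barrier, counted from the separated molecules, by 9.6 kcal/mol; both barriers are in electronic energy in the gas phase.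

One functional remains, on that basis set. On those geometries it gives a barrier of 19.4 kcal/mol in electronic energy above the separated molecules at ωB97M-V/def2-TZVP//B3LYP-D3(BJ)/def2-SVP in the gas phase. For the step you note a -34.2 kcal/mol reaction energy in electronic energy between the separate, relaxed molecules of the two sides at ωB97M-V/def2-TZVP//B3LYP-D3(BJ)/def2-SVP in the gas phase. And the shift here? Set against B3LYP-D3(BJ)/def2-SVP, ωB97M-V/def2-TZVP//B3LYP-D3(BJ)/def2-SVP raises the barrier, counted from the separated molecules, by 6.6 kcal/mol; both barriers are in electronic energy in the gas phase.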